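The ring of reacting atoms at the saddle point of `[H]/[N:9]=[N+:7](/C(O)(O)O)[CH2-:1].C[CH3:2]>>C[CH2:2][CH2:1][N:7](C(O)(O)O)[NH2:9]` has five members: C1, N7, N9, H2 and C2. Start with the left side of the drawing. The first molecule has a chain of three heavy atoms. The methylene end C1 carries a formal negative charge. The central N7 carries a formal positive charge and also holds a carbon with three hydroxyl groups. N9, at the other end of the chain, is double-bonded to N7 and bears one hydrogen. The partner is ethane: C2 is one of its carbons, and H2 is a hydrogen on that carbon.

On the right, the two molecules have become one. C1-C2 forms, joining the methylene end to the ethane carbon. H2 passes from carbon to nitrogen: C2-H2 breaks and N9-H2 forms. N7-N9 drops to a single bond. The product has a three-carbon chain on N7, beside the amino group and the carbon with its three hydroxyl groups.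

As someone who plans reactions, I want to know how high the barrier to all this is. I also want to know how far that number differs from level to level. The saddle point and the minima on both sides were optimised at B3LYP-D3(BJ)/def2-SVP, and every other level here is a single point on those geometries. Energies are given in electronic energy at B3LYP-D3(BJ)/def2-SVP in the gas phase, unless something else is named, and a barrier is counted from the separated molecules.

In the calculation, the step faces a barrier in electronic energy above the separated molecules at B3LYP-D3(BJ)/def2-SVP in the gas phase that comes to 38.1 kcal/mol. How much of this number belongs to the dispersion term? Leaving that term out gives a barrier in electronic energy above the separated molecules at B3LYP/def2-SVP//B3LYP-D3(BJ)/def2-SVP in the gas phase that comes to 43.4 kcal/mol. At B3LYP-D3(BJ)/def2-SVP, in electronic energy, the D3(BJ) dispersion term lowers the barrier, counted from the separated molecules, by 5.3 kcal/mol.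

What do other functionals with another basis set make of this saddle point? Two further levels answer that. The first of them gives a barrier in electronic energy above the separated molecules at M06-2X/def2-TZVP//B3LYP-D3(BJ)/def2-SVP in the gas phase that comes to 41.5 kcal/mol. In electronic energy in the gas phase, the change from B3LYP-D3(BJ)/def2-SVP to M06-2X/def2-TZVP//B3LYP-D3(BJ)/def2-SVP raises the barrier, counted from the separated molecules, by 3.4 kcal/mol. The second of them gives a barrier in electronic energy above the separated molecules at ωB97M-V/def2-TZVP//B3LYP-D3(BJ)/def2-SVP in the gas phase that comes to 40.5 kcal/mol. In electronic energy in the gas phase, the change from B3LYP-D3(BJ)/def2-SVP to ωB97M-V/def2-TZVP//B3LYP-D3(BJ)/def2-SVP raises the barrier, counted from the separated molecules, by 2.3 kcal/mol.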